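`COc1ccccc1[N:6]=[C:7]=[N:8]C.[O:1]=[CH:10][OH:5]`

All right, three bonds on the board. N6-H5 and C7-O1 have to form and O5-H5 has to break, in the reaction as drawn: `COc1ccccc1[N:6]=[C:7]=[N:8]C.[O:1]=[CH:10][OH:5]>>COc1ccccc1[NH:6]/[C:7](=[N:8]/C)[O:1][CH:10]=[O:5]`. As drawn, from left to right, this step is an addition of a carboxylic acid to a carbodiimide over a ring of six, giving the O-acylisourea.

Let us read the structures slowly. On the left stands the carbodiimide `C[N:8]=[C:7]=[N:6]c1ccccc1OC`. Its central carbon, C7, sits between N6 and N8, with a double bond to each. N6 carries the benzene ring, which bears a methoxy group on the carbon next to the one holding N6, and N8 carries a methyl group. The acid is `[O:1]=[CH:10][OH:5]`. Its C10 carries one hydrogen, a double bond to O1 and a single bond to O5, and O5 holds H5.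

Now the right-hand side, `C/[N:8]=[C:7](/[NH:6]c1ccccc1OC)[O:1][CH:10]=[O:5]`. O1 is bound to C7, the former H5 sits on N6, and O5 is the doubly bonded oxygen on C10. C10-O5 rises to a double bond. O1-C10 drops to a single bond, and N6-C7 drops to a single bond as well.

We settle our terms here. The level is B3LYP-D3(BJ)/def2-SVP in the gas phase, the energies are given in electronic energy and a barrier is counted from the complex of the two partners, unless something else is named. The bond orders are of Wiberg's kind, in the IAO basis. The path runs in one stage. We follow it from the reactant end to the product end, with our eyes on H5, O1 and C7.

Where on the path does the transition state lie? 49% of the stretch of the path in which the bonds change lies before the transition state. We read N6-H5, O5-H5 and C7-O1 at that place. 49% of the way along the stretch of the path in which the bonds change, the electronic energy at B3LYP-D3(BJ)/def2-SVP in the gas phase lies 16.0 kcal/mol above the complex of the two partners; N6-H5 measures 1.21 Å (bond order 0.50), C7-O1 measures 2.08 Å (0.24), O5-H5 measures 1.30 Å (0.35). The climb to this transition state comes out as a 16.0 kcal/mol barrier in electronic energy above the complex of the two partners at B3LYP-D3(BJ)/def2-SVP in the gas phase. Beside it stands a 17.9 kcal/mol barrier in electronic energy above the complex of the two partners at ωB97M-V/def2-TZVP//B3LYP-D3(BJ)/def2-SVP in the gas phase.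

Do N6-H5 and O5-H5 change one after the other, or in one movement? Along the path N6-H5 and O5-H5 change together. N6-H5 is half changed at 48% of the stretch of the path in which the bonds change, and O5-H5 is half changed at 48% of that stretch.

Where does C7-O1 stand in this? C7-O1 is half changed at 66% of that stretch.

And how do the three bonds stand against each other at the transition state? At the transition state, N6-H5 is further along than C7-O1, and at the transition state, C7-O1 is less advanced than O5-H5.

How far have the three bonds come at that point? Early or late is judged here by the bond orders: on average the three forming and breaking bonds have come 47% of their way at the transition state (early under 40%, late over 60%), which makes it central; the place on the way, in per cent of the stretch, is a second measure.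

Then we look at C7-O1 and N6-H5 once more. 99% of the way along the stretch of the path in which the bonds change, the electronic energy at B3LYP-D3(BJ)/def2-SVP in the gas phase lies 0.7 kcal/mol below the complex of the two partners; N6-H5 measures 1.02 Å (bond order 0.78), C7-O1 measures 1.50 Å (0.83), O5-H5 measures 1.73 Å (0.08). At 99% of that stretch the path is not yet at its end: the energy there lies 4.8 kcal/mol above the minimum at the product end of the path. The calculation puts the step at a -5.5 kcal/mol reaction energy in electronic energy between the minima at the two ends of the path at B3LYP-D3(BJ)/def2-SVP in the gas phase.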